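Take the drawing for what it is and read only what it shows. In `C[C:8]#[N+:6][CH2-:3]` a methyl group sits on C8, C8 is joined by a triple bond to N6, N6 carries the formal positive charge, and C3, bonded to N6, is a methylene end with the formal negative charge. In `CN(C)C(=O)C[C:4]#[CH:1]` C1 is the terminal carbon of the triple bond and keeps a hydrogen, while C4 bears a methylene group that leads on to the dimethylamide group. The product is `CN(C)C(=O)C[C:4]1=[CH:1][CH2:3][N:6]=[C:8]1C`. Its ring has five members. Going round it, the atoms are C4, C1, C3, N6 and C8. The methyl group stays on C8, and the methylene group with the dimethylamide group stays on C4, outside the ring. Two bonds form, C8-C4 and C3-C1. C4-C1 and C8-N6 are each drawn triple on the left and double on the right. As drawn, from left to right, this step is a 1,3-dipolar cycloaddition of a nitrile ylide to an alkyne.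

Lengths and energies lie outside any drawing, and for those the calculation alone is trusted here. Throughout, read every energy as electronic energy at B3LYP-D3(BJ)/def2-SVP in the gas phase unless the sentence names something else, and every barrier as measured from the complex of the two partners. Likewise, by bond order is meant the Wiberg bond order in the IAO basis.

Where do C8 and C4, and C3 and C1, stand at the start of the stretch in which the bonds change, and what is the energy there? The point at 1% of the stretch of the path in which the bonds change has an electronic energy at B3LYP-D3(BJ)/def2-SVP in the gas phase of 5.3 kcal/mol above the complex of the two partners, with 2.74 Å for C8-C4 (bond order 0.06), 2.87 Å for C3-C1 (0.05).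

How high is the barrier, then? The calculation finds a barrier in electronic energy above the complex of the two partners at B3LYP-D3(BJ)/def2-SVP in the gas phase that comes to 9.1 kcal/mol. Right beside it stands a barrier in electronic energy above the complex of the two partners at ωB97M-V/def2-TZVP//B3LYP-D3(BJ)/def2-SVP in the gas phase that comes to 10.0 kcal/mol. The path has a single stage.

Where does the transition state lie on the stretch? The transition state is reached at 29% of the stretch of the path in which the bonds change. How far have the two forming bonds come there? Early or late is judged here by the bond orders: on average the two forming bonds have come 19% of their way at the transition state (early under 40%, late over 60%), which makes it early; the place on the way, in per cent of the stretch, is a second measure. What do C8-C4 and C3-C1 look like at that very place, in lengths and bond orders? The point at 29% of the stretch of the path in which the bonds change has an electronic energy at B3LYP-D3(BJ)/def2-SVP in the gas phase of 9.1 kcal/mol above the complex of the two partners, with 2.46 Å for C8-C4 (bond order 0.20), 2.49 Å for C3-C1 (0.21).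

From the point at 29% of that stretch the energy has 96.6 kcal/mol yet to fall to the minimum at the product end of the path. The step comes out with a reaction energy in electronic energy between the minima at the two ends of the path at B3LYP-D3(BJ)/def2-SVP in the gas phase that comes to -87.5 kcal/mol.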